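`CCC(=O)[C:9](=[CH2:3])[CH2:2][Se@@:6](C)=[O:8]`

How does the oxygen on selenium in this compound reach a carbon atom, and how high is the climb on the way?

Start with the ring of five atoms in which the bonds change: C3, C9, C2, Se6 and O8. The step as drawn is `CCC(=O)[C:9](=[CH2:3])[CH2:2][Se@@:6](C)=[O:8]>>CCC(=O)[C:9]([CH2:3][O:8][Se:6]C)=[CH2:2]`. As drawn, from left to right, this step is a [2,3]-sigmatropic rearrangement of an allylic sulfoxide or selenoxide (the Mislow-Evans type).

Now read the two sides against each other. On the left, C3 is a methylene end, doubly bonded to C9. C9 also carries C2 and the carbonyl carbon of the ketone with its ethyl group. C2 is bonded to Se6, and Se6 holds O8 and a methyl group. On the right, O8 stands between C3 and Se6, and the double bond runs from C9 to C2. So C3-O8 forms and C2-Se6 breaks. C9-C2 rises to a double bond, C3-C9 drops to a single bond, and Se6-O8 drops to a single bond. The ketone, its ethyl group and the methyl group on Se6 are drawn alike on both sides.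

Two terms are needed for the walk along the path. Here the level is B3LYP-D3(BJ)/def2-SVP in the gas phase, energies are told in electronic energy and a barrier is measured from the minimum at the reactant end of the path, save where something else is named. By bond order is meant the Wiberg bond order in the IAO basis, by charge the IAO charge. The path runs in one stage.

Keep your eye on C3-O8 and C2-Se6 from the reactant end onward. 26% into the stretch of the path in which the bonds change, the electronic energy at B3LYP-D3(BJ)/def2-SVP in the gas phase stands at 7.1 kcal/mol above the minimum at the reactant end of the path; C3-O8 is 2.15 Å long (bond order 0.27), C2-Se6 is 2.25 Å long (0.63).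

Where does the transition state lie? The transition state comes at 37% of the stretch of the path in which the bonds change.

By bond order, how far has the change come at that point? The two forming and breaking bonds have made 37% of their change in bond order at the transition state, on average: by that measure (under 40% early, over 60% late) it is early; where it lies on the way, in per cent of the stretch, is another measure.

How high does that point stand? The climb comes out as an 8.1 kcal/mol barrier at B3LYP-D3(BJ)/def2-SVP in the gas phase, in electronic energy, above the minimum at the reactant end of the path. Beside it stands a 14.3 kcal/mol barrier at ωB97M-V/def2-TZVP//B3LYP-D3(BJ)/def2-SVP in the gas phase, in electronic energy, above the minimum at the reactant end of the path.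

Now turn back to the atoms of the ring, C3 and O8, then C2 and Se6, on the other side of the saddle point. 98% into the stretch of the path in which the bonds change, the electronic energy at B3LYP-D3(BJ)/def2-SVP in the gas phase stands at 8.5 kcal/mol below the minimum at the reactant end of the path; C3-O8 is 1.45 Å long (bond order 0.92), C2-Se6 is 3.00 Å long (0.06). The point at 98% of that stretch is not the path's end: its energy stands 7.1 kcal/mol above the minimum at the product end of the path. The step carries a -15.6 kcal/mol reaction energy at B3LYP-D3(BJ)/def2-SVP in the gas phase, in electronic energy, between the minima at the two ends of the path.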